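The groups around the reacting atoms can be read straight off the drawing: `c1cc[c:5]([O:1]/[CH:2]=[N:9]/c2ccoc2)cc1>>c1cc[c:5]([N:9](c2ccoc2)[CH:2]=[O:1])cc1`. As drawn, from left to right, this step is a Chapman rearrangement.

On the left stands an imidate. C5 is a ring carbon of a phenyl group, and it carries O1. The phenyl ring has no other substituent. O1 is joined to C2, a carbon with one hydrogen on it, and C2 is double-bonded to N9. N9 carries a furan ring, attached through a ring carbon that is not next to the ring oxygen.

On the right stands a formamide. Its nitrogen, N9, holds both the phenyl group and the furan ring, and C2 is now a formyl carbon with O1 as its carbonyl oxygen. Each side is one neutral molecule, and the two molecules are isomers.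

C5-N9 is the new bond on the product side, between the phenyl carbon and the nitrogen. C5-O1 breaks, and the phenyl group parts from the oxygen. O1 and N9 are linked through C2, so the phenyl group changes partner within one molecule. In the same step, O1-C2 rises to a double bond and C2-N9 drops to a single bond.

In this class one molecule becomes another; the two reaction energies told here are taken between the reactant and the product, each at its lowest located minimum, as the product side's energy less the reactant side's; a single level serves throughout, B3LYP-D3(BJ)/def2-SVP in the gas phase, for geometries and harmonic frequencies too. This step has an electronic reaction energy of -19.3 kcal/mol; with zero-point energy it stands at -18.8 kcal/mol: a correction of +0.5 kcal/mol. With the count of molecules unchanged no vibration is won from free motion or lost to it; each vibration holds zero-point energy even at absolute zero, and the correction comes from how stiff the vibrations are on either side. Taking every class together, over 14,077 computed steps in which one molecule becomes another, none larger than 26 non-hydrogen atoms, the corrections centre on a median of 0.0 kcal/mol, with four in five between -0.9 kcal/mol and +1.8 kcal/mol; so a step of no known class is estimated by its electronic reaction energy unchanged, with 1.8 kcal/mol as the margin. The 151 steps counted for this class have their median correction at +0.6 kcal/mol, and four in five of the corrections lie between +0.3 kcal/mol and +0.8 kcal/mol; this step lies inside that range. The finer rule puts the reaction energy with zero-point energy of a further step of the class at its electronic reaction energy plus 0.6 kcal/mol, margin 0.3 kcal/mol, that range's farthest reach from its median; neither margin says how accurate a reaction energy is at this level: each measures the spread of the correction. Worked on this step, the rule by the count of molecules keeps -19.3 kcal/mol; computed: -18.8 kcal/mol; 0.5 kcal/mol apart, inside the count's margin of 1.8 kcal/mol. Worked with the class's median, -19.3 kcal/mol plus 0.6 kcal/mol comes to -18.7 kcal/mol, 0.1 kcal/mol from the computed -18.8 kcal/mol, inside the class's margin of 0.3 kcal/mol; the nearer estimate is the class's.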